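Look at the reaction on the board: `C[C@H:8]1[C:1](c2cccc(C#N)c2)=[CH:5][CH2:3][S:6]1(=O)=O>>C/[CH:8]=[C:1](\c1cccc(C#N)c1)[CH:5]=[CH2:3].O=[S:6]=O`. Which bonds have to be made, and which broken? C8-S6 breaks and C3-S6 breaks, so S6 leaves the ring. And what has to be made? No pair of atoms that starts apart ends up bonded, so no bond forms between new partners. The making happens inside the carbon chain: C8-C1 rises to a double bond, C5-C3 rises to a double bond, and C1-C5 drops to a single bond.

Now walk round the reactant with me. It is a five-membered ring of four carbons and one sulfur. S6 carries two oxygens and is bonded to C8 and C3. C8 bears a methyl group and a hydrogen, and it is a stereocentre as drawn. C1 bears a phenyl ring with a cyano group in the meta position. C5 carries one hydrogen and is joined to C1 by the ring's double bond. C3 is a methylene group between C5 and S6.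

How many ring bonds change? All five of them. What stays put? S6 keeps both its oxygens, the methyl group stays on C8, and the cyanophenyl group stays on C1.

What comes out at the far end? Two molecules. One is sulfur dioxide, `O=S=O`. The other is the open diene `[CH2:3]=[CH:5]/[C:1](=[CH:8]/C)c1cccc(C#N)c1`, a chain running C8, C1, C5, C3, with C3 now a terminal methylene group. All five bond changes belong to the same step. So how high is the pass that leads from the ring to these two products?

Energies are electronic, at B3LYP-D3(BJ)/def2-SVP; the barrier is counted from the minimum at the reactant end of the path; each number in a solvent rests on single points at the gas-phase geometries and is set against the gas phase; 0.5 kcal/mol or less counts as about the same. For the path from the ring to the two products, the calculation gives a barrier of 19.3 kcal/mol in the gas phase. In acetonitrile the conductor-like model raises the barrier by 2.0 kcal/mol and SMD raises it by 2.1 kcal/mol. In toluene the conductor-like model raises the barrier by 1.1 kcal/mol and SMD raises it by 1.1 kcal/mol. Of the two solvents in the conductor-like model, acetonitrile gives the higher barrier, by 0.9 kcal/mol. By charge is meant the IAO charge. The labelled atoms are the ring atoms as drawn, C8, C1, C5, C3 and S6, and the bonds changing at them are C8-S6 and C3-S6, which break, C8-C1 and C5-C3, which rise to double bonds, and C1-C5, which drops to a single bond. At the transition state the labelled atoms bear 0.62 e less charge, signs aside, than at the reactant end of the path. In every 100 steps computed alike whose labelled atoms bear over 0.10 e less charge, signs aside, at the transition state, acetonitrile in the conductor-like model lowers the barrier in 31, raises it in 34 and leaves it about the same in 35: this step belongs to the 34 with the higher barrier; in SMD acetonitrile raises this step's barrier. With the geometries unchanged, a better level, ωB97M-V/def2-TZVP, gives this step a gas-phase barrier of 32.3 kcal/mol.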